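`CC(C)(C)[C@H:4]1[C:7](=O)[CH:8]=[C:2]1C(F)(F)F`

What does swapping tert-butyl for chloro on C4 do to the barrier of this ring opening? I start with the structures. The tert-butyl member is `CC(C)(C)[C@H:4]1[C:7](=O)[CH:8]=[C:2]1C(F)(F)F`, and the chloro member is `O=[C:7]1[CH:8]=[C:2](C(F)(F)F)[C@@H:4]1Cl`. Both reactants are four-membered rings. In each, C2 carries the trifluoromethyl group and C7 carries the carbonyl oxygen. The one difference stands on C4.

I write out the step for the tert-butyl member: `CC(C)(C)[C@H:4]1[C:7](=O)[CH:8]=[C:2]1C(F)(F)F>>CC(C)(C)/[CH:4]=[C:2](/C(F)(F)F)[CH:8]=[C:7]=O`. C7-C4 breaks, and the ring opens. C7-C8 rises to a double bond. C2-C4 rises to a double bond. C8-C2 drops to a single bond. The chloro member has the same changes on the same labels. So the varied group sits directly on C4, an atom that loses a bond.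

I have three questions. How far does the change on C4 move the barrier, and in which direction? Does C7-C4 look different at the two saddle points? Where does each reaction end?

The barrier comes now. Unless something else is named, an energy here is an electronic energy at ωB97M-V/def2-TZVP on geometries from B3LYP-D3(BJ)/def2-SVP in the gas phase, and a barrier is counted from the reactant at its lowest located minimum. From the chloro member to the tert-butyl member the barrier in electronic energy above the reactant at its lowest located minimum at ωB97M-V/def2-TZVP//B3LYP-D3(BJ)/def2-SVP in the gas phase goes down by 1.2 kcal/mol, from 34.4 kcal/mol to 33.2 kcal/mol.

Now I go to the transition states. Bond orders are Wiberg bond orders in the IAO basis, at B3LYP-D3(BJ)/def2-SVP. The bond to examine is C7-C4, the one attached to the changed atom. How long is it, and how far has it gone? The two members are about the same in the C7-C4 distance and the share of its change in bond order that C7-C4 has made, all at the transition state.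

Next I place each saddle point along its path. The transition state is central in both members.

Then I turn to the far end of the step, the open-chain products. The reaction energy in electronic energy between the separate, relaxed molecules of the two sides at ωB97M-V/def2-TZVP//B3LYP-D3(BJ)/def2-SVP in the gas phase for the tert-butyl member, -0.3 kcal/mol, is higher than that for the chloro member, -7.1 kcal/mol.

One question remains: how far does the effect on the barrier hang on the method? I take the geometry's own method and write down the two values. For one side I have a 30.4 kcal/mol barrier in electronic energy above the reactant at its lowest located minimum at B3LYP-D3(BJ)/def2-SVP in the gas phase for the tert-butyl member. Beside it I set a 31.4 kcal/mol barrier in electronic energy above the reactant at its lowest located minimum at B3LYP-D3(BJ)/def2-SVP in the gas phase for the chloro member.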